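Both sides of this step carry the same bonds, the same aromatic ring with its methyl group and its sulfonyl group on a saturated nitrogen ring, and the same fused amine. Here it is: `c1[cH:2][c:7](cc(S(N2CCCCCC2)(=O)=O)c1C)[C:3](=[O:1])[N:5]1[CH2:6][C@H]2[C@H](C[CH2:4]1)CCCC2`

The moving part is C3-N5, which joins the carbonyl carbon to the nitrogen of the fused amine, and C4 and C6 are the methylene carbons on that nitrogen. The step is a rotation about the bond from carbon to nitrogen in a tertiary amide. The carbonyl carbon also hangs on C7 of the aromatic ring, and the methylene carbons ride along with the nitrogen. The origin of both geometries and energies is the neural network potential OrbMol v2.

The forecaster started from the drawing and put nearly all of the barrier on the loss of donation from nitrogen into the carbonyl, with relief of crowding playing a smaller part. The aryl ring, already twisted out of the amide plane by C4 and C6, was judged a weak competitor for the carbonyl, enough to make rotation easier than in a simple aliphatic amide. The sulfonyl group meta to the carbonyl was taken to pull electrons and push the barrier up a little, and with nothing ortho to the carbonyl no large steric term was counted. C4 and C6 were both methylenes with the ring fusion one atom past C6, so the two rotamers were expected to lie almost level. With nothing around the polar amide in the gas phase, the barrier was pegged below what a surrounded amide would need. At the transition state the forecaster pictured N5 going pyramidal, its lone pair leaving the carbonyl, and C3-N5 stretching toward a single bond.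

Barriers count from the starting minimum, as gas-phase electronic energy, unless said otherwise. The computation finds a saddle point 10.2 kcal/mol above the start in electronic energy and a free energy barrier of 10.7 kcal/mol at 298 K (low modes treated after Grimme). The path was followed from a single initial conformer. The guess of 14.0 kcal/mol for the barrier in electronic energy came out 3.8 kcal/mol too high. End minus start comes to -0.6 kcal/mol in electronic energy, and the two count as level. In free energy at 298 K the end lies at -0.6 kcal/mol against the start.

Now the geometry, atom by atom. C6 and C4 trade places: C6 is on the side of O1 in the first minimum, C4 in the second minimum. The torsion O1-C3-N5-C4 reads 64° in the transition state, against about 160° in the first minimum and about 5° in the second minimum. The dihedral angle O1-C3-N5-C6 is about -10° in the first minimum, -61° in the transition structure and about -155° in the second minimum. At the saddle point C6 and C4 straddle the carbonyl plane and lean toward O1. At the transition state C3-N5 is 1.44 Å; it is 1.36 Å in the first minimum and 1.37 Å in the second minimum. For the axis at the transition state the guess stood at 1.45 Å, 0.01 Å too long. The total of the bond angles around N5 is 359° in the first minimum, about 335° in the transition state and 358° in the second minimum.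

Then the aryl side. A turn about C7-C3 comes with the motion. In the first minimum the twist about C7-C3 (zero when flat) is about 50°, at the transition state about 5°, in the second minimum about 50°. C3-C7 runs from 1.50 Å through 1.49 Å in the transition structure to 1.50 Å.

The potential approximates ωB97M-V with def2-TZVPD. File that next to every number above. Last note for the margin. Only one of the two ways over the top was computed.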